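`CC(=O)/[CH:6]=[N+:8](/C)[O-:7].CO[C:2](C)=[CH2:9]`

Look first at what sits on the reacting atoms. C6 carries an acetyl group and is double-bonded to N8, which bears a methyl group and O7. On the partner, C2 carries a methoxy group and a methyl group, and C9 is a bare methylene end. Here is the step as drawn: `CC(=O)/[CH:6]=[N+:8](/C)[O-:7].CO[C:2](C)=[CH2:9]>>CO[C@:2]1(C)[C@H:6](C(C)=O)[N:8](C)[O:7][CH2:9]1`. What has to happen? C6-C2 forms and O7-C9 forms, so a five-membered ring closes. C6-N8 drops to a single bond, and C2-C9 drops to a single bond. The step drawn here, read from left to right, is a 1,3-dipolar cycloaddition of a nitrone to an alkene.

What can you make of those groups? The forecaster reasoned that the acetyl group made C6 the electrophilic end of the dipole. It reasoned that the methoxy group pushed density onto C9, so it expected C6 and C9 to be the natural pair. The forecaster judged that joining C6 to C2 fought this polarity. It thought that the fully substituted carbon at C2 would add to the cost. It expected a barrier above that of the natural pairing. The forecaster reasoned that trading two pi bonds for two sigma bonds should make the step strongly downhill. It thought that the new quaternary centre at C2 would reduce that gain somewhat.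

So how high is the barrier? The level is ωB97M-V/def2-TZVP//B3LYP-D3(BJ)/def2-SVP in the gas phase, the energies are given in electronic energy and a barrier is counted from the separated molecules, unless something else is named. The transition state computed for this step is the endo one; the exo one lies lower in energy. Endo and exo go by the alkene's methyl group here, and not by its ether group. The step faces a barrier that comes to 24.1 kcal/mol above the separated molecules, in electronic energy at ωB97M-V/def2-TZVP//B3LYP-D3(BJ)/def2-SVP in the gas phase. The blind forecast of 17.0 kcal/mol for the barrier in electronic energy above the separated molecules at ωB97M-V/def2-TZVP//B3LYP-D3(BJ)/def2-SVP in the gas phase proved 7.1 kcal/mol too low.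

Now you can change the kind of energy. Zero-point energy is the vibrational energy that a molecule keeps even at absolute zero. With it included, the step shows a barrier that comes to 25.2 kcal/mol above the separated molecules, in electronic energy with zero-point energy at ωB97M-V/def2-TZVP//B3LYP-D3(BJ)/def2-SVP in the gas phase. Enthalpy gives a barrier that comes to 24.5 kcal/mol above the separated molecules, in enthalpy at ωB97M-V/def2-TZVP//B3LYP-D3(BJ)/def2-SVP in the gas phase. And free energy? The harmonic treatment places the step at a barrier that comes to 38.9 kcal/mol above the separated molecules, in free energy (harmonic, 1 atm) at ωB97M-V/def2-TZVP//B3LYP-D3(BJ)/def2-SVP in the gas phase. A different treatment of the low modes gives a barrier that comes to 39.2 kcal/mol above the separated molecules, in free energy (low modes after Grimme, 1 atm) at ωB97M-V/def2-TZVP//B3LYP-D3(BJ)/def2-SVP in the gas phase. Back with the harmonic treatment, the other standard state brings a barrier that comes to 37.0 kcal/mol above the separated molecules, in free energy (harmonic, 1 M) at ωB97M-V/def2-TZVP//B3LYP-D3(BJ)/def2-SVP in the gas phase. The low-mode treatment on that same standard state brings a barrier that comes to 37.3 kcal/mol above the separated molecules, in free energy (low modes after Grimme, 1 M) at ωB97M-V/def2-TZVP//B3LYP-D3(BJ)/def2-SVP in the gas phase.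

What if you keep the geometries and change the method? In the calculation, one set of structures, the saddle point and the minima on both sides as optimised at B3LYP-D3(BJ)/def2-SVP, gives a barrier in electronic energy above the separated molecules in the gas phase of 17.8 kcal/mol at B3LYP-D3(BJ)/def2-SVP, 24.0 kcal/mol at B3LYP-D3(BJ)/def2-TZVP, 26.5 kcal/mol at ωB97X-D/def2-TZVP and 24.1 kcal/mol at ωB97M-V/def2-TZVP. Measured against the geometry's own level, in electronic energy in the gas phase, the change from B3LYP-D3(BJ)/def2-SVP to B3LYP-D3(BJ)/def2-TZVP//B3LYP-D3(BJ)/def2-SVP raises the barrier, counted from the separated molecules, by 6.2 kcal/mol. Likewise, in electronic energy in the gas phase, the change from B3LYP-D3(BJ)/def2-SVP to ωB97X-D/def2-TZVP//B3LYP-D3(BJ)/def2-SVP raises the barrier, counted from the separated molecules, by 8.7 kcal/mol.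

Last comes the medium. Here the barrier, counted from the separated molecules, rises by 2.8 kcal/mol on the way from the gas phase into a conductor-like polarizable continuum model of acetonitrile, at B3LYP-D3(BJ)/def2-SVP, in electronic energy. Alongside it, the barrier, counted from the separated molecules, rises by 2.9 kcal/mol on the way from the gas phase into the SMD (solvation model based on density) continuum model of acetonitrile, at B3LYP-D3(BJ)/def2-SVP, in electronic energy. Turn to the second solvent, and the barrier, counted from the separated molecules, rises by 1.6 kcal/mol on the way from the gas phase into a conductor-like polarizable continuum model of toluene, at B3LYP-D3(BJ)/def2-SVP, in electronic energy. Beside it, the barrier, counted from the separated molecules, rises by 2.3 kcal/mol on the way from the gas phase into the SMD (solvation model based on density) continuum model of toluene, at B3LYP-D3(BJ)/def2-SVP, in electronic energy.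

Where does the step lead? The path ends with a reaction energy of -21.1 kcal/mol between the minima at the two ends of the path, in electronic energy at ωB97M-V/def2-TZVP//B3LYP-D3(BJ)/def2-SVP in the gas phase. The geometry's own level gives a reaction energy of -12.5 kcal/mol between the minima at the two ends of the path, in electronic energy at B3LYP-D3(BJ)/def2-SVP in the gas phase. The separated molecules show a reaction energy of -25.6 kcal/mol between the separate, relaxed molecules of the two sides, in electronic energy at ωB97M-V/def2-TZVP//B3LYP-D3(BJ)/def2-SVP in the gas phase. The blind forecast of -27.0 kcal/mol for the reaction energy in electronic energy between the separate, relaxed molecules of the two sides at ωB97M-V/def2-TZVP//B3LYP-D3(BJ)/def2-SVP in the gas phase proved 1.4 kcal/mol too low, which counts as a hit.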